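`[CH2:9]=[O+:7][O-:3].Clc1cccc([CH:1]=[CH2:2])c1>>Clc1cccc([CH:1]2[CH2:9][O:7][O:3][CH2:2]2)c1`

`[CH2:9]=[O+:7][O-:3].c1csc([CH:1]=[CH2:2])c1>>c1csc([CH:1]2[CH2:9][O:7][O:3][CH2:2]2)c1`

The pair shown is made of two reactions of a single class: from left to right as drawn, a 1,3-dipolar cycloaddition of a carbonyl oxide to an alkene each time.

The single change between the two structures is the group on C1: the 3-chlorophenyl member carries a 3-chlorophenyl group there, the 2-thienyl member a 2-thienyl group. The 3-chlorophenyl group is a six-membered carbon ring with chlorine on the ring carbon two bonds away from the carbon attached to C1. The 2-thienyl group is a five-membered ring of four carbons and one sulfur, attached to C1 through a carbon next to sulfur. On the left-hand side of each reaction stand two molecules: the carbonyl oxide, with C9 doubly bonded to the positively charged O7 and the negatively charged O3 attached to O7, and the alkene, in which C1 is doubly bonded to the methylene carbon C2. On the right-hand side stands one molecule, with a five-membered ring of C1, C9, O7, O3 and C2. In both members C9-C1 forms and O3-C2 forms; C9-O7 drops to a single bond, C1-C2 drops to a single bond, and the formal charges on O7 and O3 are gone. The changed group stands directly on C1 on both sides, an atom whose bonds change; on the right-hand side C1 belongs to the new ring.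

Both reaction energies are defined alike: the difference between the separate, relaxed molecules of the two sides, with the left-hand side subtracted; in the solvent model no structure is relaxed again: reactants and products stand as optimised in the gas phase; only the medium changes; the reaction energies stay electronic and at B3LYP-D3(BJ)/def2-SVP; lower means further towards the negative; at 1.0 kcal/mol or less apart, two reaction energies are too close to call.

The 3-chlorophenyl member's reaction energy in the gas phase amounts to -64.7 kcal/mol, the 2-thienyl member's to -63.0 kcal/mol; the difference comes to 1.7 kcal/mol, and the lower value belongs to the 3-chlorophenyl member.

Taken in a conductor-like polarizable continuum model of toluene, the reaction energy is -62.4 kcal/mol in the 3-chlorophenyl member's case and -60.8 kcal/mol in the 2-thienyl member's, so that the 3-chlorophenyl member lies 1.6 kcal/mol lower.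

On paper, the 2-thienyl member's reaction forwards and the 3-chlorophenyl member's backwards add up to an exchange, whose energy is the 2-thienyl member's reaction energy less the 3-chlorophenyl member's.

The 3-chlorophenyl member's reaction energy shifts by +2.3 kcal/mol between the gas phase and the conductor-like model of toluene; the 2-thienyl member's shifts by +2.2 kcal/mol: the difference goes from +1.7 kcal/mol to +1.6 kcal/mol, a change of 0.1 kcal/mol.

For this class the count runs over 196 pairs, which draw on 175 reactions: this change of medium shifts a reaction energy by 2.3 kcal/mol and the difference within a pair by 0.3 kcal/mol, median sizes; in eight pairs out of ten the difference changes by at most 0.6 kcal/mol; for the 136 pairs that can be ranked in the gas phase, the ranking in the conductor-like model of toluene is the same in 130, reversed in none and too close to call in 6; that count includes this pair.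

Looking ahead to the next pair of this class, no correction is applied: the difference in the gas phase is taken over in the conductor-like model of toluene, and eight times out of ten that misses by 0.6 kcal/mol or less; of the 136 ranked pairs the ranking survives in 130; the 0.3 kcal/mol of a difference compares with 2.3 kcal/mol for a reaction energy on its own: at least double; the counts compare one setting with the other and give no verdict on the continuum model.

Carried over unchanged, this pair's difference would be off by 0.1 kcal/mol, within the 0.6 kcal/mol allowed; in the gas phase as in the conductor-like model of toluene, the lower reaction energy belongs to the 3-chlorophenyl member.

How often such an estimate holds was counted on some computed cases of the class; for further cases it may hold less often.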